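Note to self, groups on the reacting atoms as drawn in `C=[C:5]([O:6][CH3:7])[N:9](N)N>>N[N:9](N)[CH3:7].C=[C:5]=[O:6]`: C5 is an alkene carbon with a methylene end, and it also carries O6 and N9. O6 bears the methyl carbon C7: a methoxy group on C5. N9 bears two amino groups, so three nitrogens stand in a row with N9 in the middle. A carbon-nitrogen bond forms, a carbon-nitrogen bond breaks, a carbon-oxygen bond breaks and a carbon-oxygen single bond becomes a double bond: this step and the other members of its class, steps that start from one molecule, taken from two public data sets and computed anew, share this pattern of bonds. The class takes in which changing bonds share an atom and leaves out all else in a structure; in size the members go up to 10 non-hydrogen atoms.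

The starting molecule is open-chain and neutral as drawn. O6 and N9 are both bonded to C5, so C7 and N9 stand three bonds apart, through O6 and C5. The methyl carbon is what changes partner here: C7-O6 breaks and C7-N9 forms. N9-C5 breaks in the same step, and C5-O6 rises to a double bond. At the saddle point the reacting atoms C5, O6, C7 and N9 form a ring of four atoms. Two molecules come out. `[CH3:7][N:9](N)N` has the new C7-N9 bond: N9 now bears the methyl group and its two amino groups. `C=[C:5]=[O:6]`, ketene, has the new double bond: C5 now bears O6 and the methylene carbon, each by a double bond.

Both barriers are electronic energies in the gas phase, counted from the minimum at the reactant end of the path, on geometries from B3LYP-D3(BJ)/def2-SVP. This step's barrier reads 64.8 kcal/mol at M06-2X/def2-TZVP and 61.3 kcal/mol at ωB97M-V/def2-TZVP, a move by -3.5 kcal/mol. The class's own record, 128 steps computed alike: a median move of -2.5 kcal/mol, eight of ten from -3.8 kcal/mol to -1.5 kcal/mol: this step lies inside that span. In eight of ten or more of these steps the class's median, added to the barrier at M06-2X/def2-TZVP, gave the barrier at ωB97M-V/def2-TZVP to within 1.3 kcal/mol: on a next step of the class computed alike allow for that much. Left as it stands, this step's 64.8 kcal/mol at M06-2X/def2-TZVP lies 3.5 kcal/mol from its barrier at ωB97M-V/def2-TZVP; the class's median added gives a sum of 62.3 kcal/mol, 1.0 kcal/mol away: within the allowance. This step is itself among the 128 steps counted.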